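`[CH:4]#[N+:3][O-:7].COC(=O)[C:8]1=[CH:2]CCCC1=O`

Five atoms make up the ring in which the bonds change: C4, N3 and O7 from one molecule, C8 and C2 from the other. The smaller molecule, `[CH:4]#[N+:3][O-:7]`, is a chain of three heavy atoms. Its carbon, C4, carries one hydrogen and is joined to N3 by a triple bond. N3 bears a formal positive charge, and O7, at the end of the chain, bears a formal negative charge. The other molecule, `COC(=O)[C:8]1=[CH:2]CCCC1=O`, is a six-membered carbocycle with one carbon-carbon double bond and one ketone group in the ring. The double bond joins C8 and C2. C8 carries the methyl ester group and is also bonded to the carbonyl carbon of the ketone. C2 carries one hydrogen, and a chain of three methylene groups leads from it around the ring to the ketone carbon.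

In the reaction, C4-C8 forms as a new bond and O7-C2 forms as a second new bond. C4-N3 drops to a double bond, and C8-C2 drops to a single bond. The product is `COC(=O)[C@@:8]12C(=O)CCC[C@@H:2]1[O:7][N:3]=[CH:4]2`. It holds two rings: the original six-membered carbocycle and a new five-membered ring. The new ring runs from C8 through C4, N3, O7 and C2 back to C8, and it shares C8 and C2 with the carbocycle. Neither formal charge remains. C4 keeps its hydrogen and now stands in the ring as the carbon of the carbon-nitrogen double bond. C8 now bears no hydrogen and has four carbon neighbours: the ester carbon, the ketone carbon, C2 and C4. The ester group therefore stays on C8, at the junction of the two rings, and the ketone stays next to C8 in the carbocycle. C2 keeps its hydrogen and now bears O7. Both C8 and C2 are stereocentres in the product as drawn.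

As drawn, this reaction is a 1,3-dipolar cycloaddition of a nitrile oxide to an alkene; a card of that class is counted over 51 such reactions that we have computed ourselves, each with a path that joins its two ends; all of them pair a nitrile oxide with a cyclic enone, and vary in the group on the nitrile oxide's carbon and in the group on the double-bond carbon beside the carbonyl carbon of the cyclohexenone. Energies are electronic energies at ωB97M-V/def2-TZVP//B3LYP-D3(BJ)/def2-SVP in the gas phase; a barrier counts from the separated molecules. From 8.6 kcal/mol to 14.5 kcal/mol run the middle eight tenths of the card's barriers; the median of all is 12.2 kcal/mol. How far such an estimate carries, the members show: left out in turn and given the median of the others, they are missed by 2.0 kcal/mol on the mean; for 57% of them the estimate lies within two kcal/mol. For this reaction the estimate, the median of the other members, is 12.2 kcal/mol. The barrier from the calculation itself is 10.8 kcal/mol. That lies inside the span of the card's middle eight tenths. The estimate came out 1.4 kcal/mol too high, a miss smaller than the card's mean error of 2.0 kcal/mol. At the saddle point, C4-C8 measures 2.12 Å to 2.28 Å in eight of ten of the card's reactions, 2.21 Å by the card's estimate and 2.22 Å in the calculation; O7-C2 measures 2.20 Å to 2.56 Å in eight of ten of the card's reactions, 2.33 Å by the card's estimate and 2.22 Å in the calculation. Judged by how far the bond changes have come, the transition state is early.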